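`C/[N+:5]([CH2-:1])=[CH:4]\C#N.C[C:7]#[C:3]Br>>C[N:5]1[CH2:1][C:7](C)=[C:3](Br)[C@H:4]1C#N`

`C/[N+:5]([CH2-:1])=[CH:4]\[C:2](C)=O.C[C:7]#[C:3]Br>>C[N:5]1[CH2:1][C:7](C)=[C:3](Br)[C@H:4]1[C:2](C)=O`

The two reactions shown share their class: either one, taken from left to right as drawn, is a 1,3-dipolar cycloaddition of an azomethine ylide to an alkyne.

The cyano member carries a cyano group on C4 where the acetyl member carries an acetyl group, joined to C4 through its carbonyl carbon C2; this is the one change between the two reactions. Two molecules stand on the left-hand side of each reaction. One is the azomethine ylide, a chain of C1, N5 and C4: C1 is a methylene end with a negative formal charge, N5 has a positive formal charge, and N5 is double-bonded to C4. The other is an alkyne with a triple bond between C3 and C7, bromine on C3 and a methyl group on C7. One neutral molecule stands on the right-hand side, with a five-membered ring of N5, C1, C7, C3 and C4. In both members, C4-C3 forms and C1-C7 forms, and no connection between two atoms is gone. The triple bond between C3 and C7 is drawn double on the right-hand side, the double bond between N5 and C4 is drawn single, and the formal charges on C1 and N5 are gone. On both sides the changed group sits directly on C4, an atom whose bonds change.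

The structures of reactants and products were optimised once, at B3LYP-D3(BJ)/def2-SVP, and both levels use them; what is compared throughout is the electronic reaction energy in the gas phase; for both members the reaction energy is taken between the separate, relaxed molecules of the two sides, right-hand side less left-hand side; lower means further towards the negative; at 1.0 kcal/mol or less apart, two reaction energies are too close to call. The reaction energies at M06-2X/def2-TZVP are -76.1 kcal/mol (the cyano member) and -72.5 kcal/mol (the acetyl member); the cyano member's reaction energy is the lower of the two, by 3.6 kcal/mol. Taken at ωB97M-V/def2-TZVP, the reaction energy is -82.7 kcal/mol in the cyano member's case and -79.2 kcal/mol in the acetyl member's: the cyano member is lower in reaction energy by 3.5 kcal/mol. The difference, the acetyl member's reaction energy less the cyano member's, is what a formal exchange would cost or give: the acetyl member's reaction forwards together with the cyano member's backwards. Between M06-2X/def2-TZVP and ωB97M-V/def2-TZVP the shifts in reaction energy are -6.6 kcal/mol for the cyano member, -6.7 kcal/mol for the acetyl member; the difference was +3.6 kcal/mol and becomes +3.5 kcal/mol: a change of 0.1 kcal/mol. The count for this class covers 545 pairs built from 374 reactions: the median shift of a reaction energy is 5.4 kcal/mol in size, the median change of a difference 0.3 kcal/mol; eight in ten differences change by 0.9 kcal/mol or less; ranking is possible at M06-2X/def2-TZVP for 467 pairs: at ωB97M-V/def2-TZVP the ranking comes out the same in 461, opposite in none, too close to call in 6; this pair is part of that count. For one more pair from the class, the difference at M06-2X/def2-TZVP is kept as the estimate at ωB97M-V/def2-TZVP, with 0.9 kcal/mol either way covering eight cases out of ten; in 461 of the 467 ranked pairs the lower member stays the same; single reaction energies are shifted at least twice as much, 5.4 kcal/mol against 0.3 kcal/mol in the median; whether either level is right in itself, these counts do not say. For this pair the rule is off by 0.1 kcal/mol, a miss within the 0.9 kcal/mol that covers eight pairs in ten; and the cyano member keeps the lower reaction energy from M06-2X/def2-TZVP to ωB97M-V/def2-TZVP.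

How often such an estimate holds was counted on some computed cases of the class; for further cases it may hold less often.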